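Start at the reactant end of the path, with nothing taken on trust but the two drawn molecules and their labels: `c1ccc([N+:2](=[CH2:4])[O-:7])cc1.CNC(=O)[CH:3]=[CH2:8]>>CNC(=O)[C@@H:3]1[CH2:4][N:2](c2ccccc2)[O:7][CH2:8]1`. The step drawn here, read from left to right, is a 1,3-dipolar cycloaddition of a nitrone to an alkene.

Read the left side atom by atom. In `c1ccc([N+:2](=[CH2:4])[O-:7])cc1`, N2 carries the phenyl ring and a formal positive charge; it is double-bonded to the methylene carbon C4 and singly bonded to O7, which holds the formal negative charge. In `CNC(=O)[CH:3]=[CH2:8]`, the double bond C3-C8 joins C3, which bears the methylcarbamoyl group, to the methylene end C8. Now the right side, `CNC(=O)[C@H:3]1[CH2:8][O:7][N:2](c2ccccc2)[CH2:4]1`, which holds a five-membered ring. Check each link of it: the ring runs C3, C4, N2, O7, C8 and back to C3. The phenyl ring stays on N2 and the methylcarbamoyl group stays on C3. Comparing the two sides settles what a drawing can settle: C4-C3 forms, O7-C8 forms, C4-N2 drops to a single bond and C3-C8 drops to a single bond. The transition state in the calculation is exo.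

Everything past that needs numbers, and numbers need their terms. One convention: energies are given in electronic energy at B3LYP-D3(BJ)/def2-SVP in the gas phase and a barrier is counted from the complex of the two partners, unless something else is named. Another: the charges are IAO charges and the bond orders are of Wiberg's kind, in the IAO basis.

How far apart do C4 and C3 stand, and O7 and C8, near the reactant end? At 2% of the stretch of the path in which the bonds change, the electronic energy at B3LYP-D3(BJ)/def2-SVP in the gas phase is 6.0 kcal/mol above the complex of the two partners, with C4-C3 at 2.83 Å (bond order 0.05), O7-C8 at 2.60 Å (0.06).

Where does the transition state lie? The transition state is reached at 51% of the stretch of the path in which the bonds change. How high does it stand? The climb comes out as a barrier of 13.5 kcal/mol at B3LYP-D3(BJ)/def2-SVP in the gas phase, in electronic energy, above the complex of the two partners. A second calculation gives a barrier of 15.5 kcal/mol at ωB97M-V/def2-TZVP//B3LYP-D3(BJ)/def2-SVP in the gas phase, in electronic energy, above the complex of the two partners.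

Judged by the bond orders of C4-C3 and O7-C8, is the transition state early or late? At the transition state the two forming bonds stand, on average, at 37% of their change in bond order; under 40% counts as early and over 60% as late, so it is early; the per cent of the stretch measures something else, the place on the way. Which of the two has come further there, O7-C8 or C4-C3? O7-C8 and C4-C3 are about equally far along at the transition state. And over the whole path, do C4-C3 and O7-C8 change together, or one after the other? Along the path C4-C3 and O7-C8 change together. Where does each reach the midpoint of its change? C4-C3 reaches half of its change at 60% of the stretch of the path in which the bonds change, and O7-C8 reaches half of its change at 60% of that stretch.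

What lengths and bond orders do C4-C3 and O7-C8 show past the saddle point? At 99% of the stretch of the path in which the bonds change, the electronic energy at B3LYP-D3(BJ)/def2-SVP in the gas phase is 17.8 kcal/mol below the complex of the two partners, with C4-C3 at 1.64 Å (bond order 0.92), O7-C8 at 1.54 Å (0.89). At 99% of that stretch the path is not yet at its end: the energy there lies 7.1 kcal/mol above the minimum at the product end of the path. The step as a whole has a -24.9 kcal/mol reaction energy at B3LYP-D3(BJ)/def2-SVP in the gas phase, in electronic energy, between the minima at the two ends of the path.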